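The forecaster saw the drawn structures and the list of bonds that change, and it saw no number from the calculation: no barrier, no length, no charge. The step is drawn as `[NH:8]=[CH2:2].N#C[C:6](=O)[OH:5]>>N#C[C:6](=O)[NH:8][CH2:2][OH:5]`. Partner A is `N#C[C:6](=O)[OH:5]`, which bears O5 and C6, and partner B is `[CH2:2]=[NH:8]`, which bears C2 and N8.

Reading the drawing is plain work. N8 of the imine bonds to the acyl carbon C6, O5 leaves C6, and O5 bonds to the imine carbon C2. C2-N8 drops to a single bond. C6, O5, C2 and N8 make up a ring of four atoms at the transition state. The hydrogen on O5 stays where it is, so the hydroxyl group of the acid moves intact from one carbon to another, and the nitrogen of the imine ends up in an amide.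

The forecaster reasoned that a ring this small would force long, bent partial bonds. It thought that the cyano group would drain electron density from C6 and leave that carbon eager for the nitrogen lone pair. The forecaster judged the imine to be only a weak nucleophile at nitrogen and a weak electrophile at carbon. The forecaster argued that O5 would have to pass through an oxonium-like state while bridging two carbons. It expected that bridge to be costly. The forecaster assumed that nothing in the reactants could act as a proton shuttle to relieve it. The forecaster concluded that this cost would set the barrier, and it guessed a figure from that.

The forecaster expected attack of N8 on the carbonyl carbon to run ahead of the oxygen transfer. It expected N8-C6 to be largely made at the saddle point, with C6-O5 stretched but unbroken and C2-O5 still long. It guessed a length for each of the two carbon-oxygen bonds from that picture. The oxygen should then stand about midway between its two carbons. The saddle point would then fall roughly midway along the path.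

Now to the calculation. Energies are given in electronic energy at ωB97M-V/def2-TZVP//B3LYP-D3(BJ)/def2-SVP in the gas phase, unless something else is named, and a barrier is counted from the complex of the two partners. The cost can be split by partner: the 61.6 kcal/mol of electronic energy to distort partner A, the 4.9 kcal/mol of electronic energy to distort partner B and the electronic interaction energy of -25.3 kcal/mol between them add up to the barrier of 41.2 kcal/mol in electronic energy above the separated molecules at B3LYP-D3(BJ)/def2-SVP in the gas phase. This step faces a 49.8 kcal/mol barrier in electronic energy above the complex of the two partners at ωB97M-V/def2-TZVP//B3LYP-D3(BJ)/def2-SVP in the gas phase. The blind forecast of 38.0 kcal/mol for the barrier in electronic energy above the complex of the two partners at ωB97M-V/def2-TZVP//B3LYP-D3(BJ)/def2-SVP in the gas phase lies 11.8 kcal/mol under the calculated value.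

The step as a whole comes with a reaction energy in electronic energy between the minima at the two ends of the path at ωB97M-V/def2-TZVP//B3LYP-D3(BJ)/def2-SVP in the gas phase that comes to -19.1 kcal/mol. The path has a single stage. Between the frontier orbitals, the gap from the HOMO of partner B to the LUMO of partner A at B3LYP-D3(BJ)/def2-SVP, 5.0 eV, is smaller than the gap from the HOMO of partner A to the LUMO of partner B at B3LYP-D3(BJ)/def2-SVP, 8.7 eV.

Next come the atoms at the top of the climb. The bond that breaks starts as C6-O5 at 1.33 Å at the reactant end of the path and stands as C6-O5 at 1.74 Å at the transition state. The forecast of 1.80 Å for C6-O5 is 0.06 Å longer than the calculated value and counts as a hit. The carbon-oxygen bond that replaces it comes in as C2-O5 at 2.04 Å. The forecast of 2.05 Å for C2-O5 is 0.01 Å longer than the calculated value and counts as a hit. The amide bond stands as N8-C6 at 1.59 Å. The two new bonds settle as C2-O5 at 1.39 Å at the product end of the path and N8-C6 at 1.36 Å.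

Charges are IAO charges and bond orders are Wiberg bond orders in the IAO basis, at B3LYP-D3(BJ)/def2-SVP. Partner A has taken up 0.40 e of charge at the transition state, and partner B has given up 0.40 e of charge at the transition state. The migrating oxygen starts with -0.43 e on O5 at the reactant end of the path and carries -0.60 e on O5 at the transition state. The guess of an oxonium-like O5 does not hold, as that oxygen becomes more negative.

The two new bonds carry a bond order of 0.72 for N8-C6 and a bond order of 0.35 for C2-O5, and the old one to the acyl carbon carries a bond order of 0.52 for C6-O5. N8-C6 stands at 57% of its change in bond order, and C2-O5 stands at 34% of its change in bond order. C6-O5 stands at 54% of its change in bond order. The three forming and breaking bonds have made 48% of their change in bond order on average. The blind forecast that the transition state would be central holds: the saddle point is central.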